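`N[C:6](=[O:5])[N:8](O)[C:4](=O)O`

What separates the barrier of this step between two kinds of calculation, how does that gap stand among the steps of its class, and what is to be allowed for on a next step? C4-O5 has to be made and N8-C4 has to be broken in `N[C:6](=[O:5])[N:8](O)[C:4](=O)O>>N/[C:6]([O:5][C:4](=O)O)=[N:8]\O`. The steps classed with this one are steps that start from one molecule, taken from two public data sets and computed anew; they share one pattern of bonds with it: a carbon-oxygen bond forms, a carbon-nitrogen bond breaks, a carbon-nitrogen single bond becomes a double bond and a carbon-oxygen double bond becomes a single bond. The sorting looks at the changing bonds and at which of them share an atom, at nothing beyond in the molecule; the members hold up to 10 non-hydrogen atoms. The reactant is an open-chain urea: C6 carries the amino group and a double bond to O5, and it is joined to N8. N8 carries a hydroxyl group and, through N8-C4, a carboxyl group whose carbon is C4, with a doubly bonded oxygen and a hydroxyl group of its own. O5 is the carbonyl oxygen of the urea and is bonded to C6 alone. The step carries the carboxyl group from N8 to O5. At the saddle point the reacting atoms C4, O5, C6 and N8 form a ring of four atoms. In the product O5 bridges C6 and C4, C6-O5 drops to a single bond and N8-C6 rises to a double bond; C6 now bears the amino group, O5 and N8, and N8 bears the hydroxyl group and C6. Both barriers are electronic energies in the gas phase, counted from the minimum at the reactant end of the path, on geometries from B3LYP-D3(BJ)/def2-SVP. -2.0 kcal/mol: by so much this step's barrier moves from M06-2X/def2-TZVP, 42.5 kcal/mol, to ωB97M-V/def2-TZVP, 40.5 kcal/mol. The 122 steps of its class computed alike show -2.3 kcal/mol in the median for that change, eight of ten between -3.6 kcal/mol and -1.6 kcal/mol: this step lies inside that span. In eight of ten or more of these steps the class's median, added to the barrier at M06-2X/def2-TZVP, gave the barrier at ωB97M-V/def2-TZVP to within 1.3 kcal/mol: on a next step of the class computed alike allow for that much. Taken as it is, this step's barrier at M06-2X/def2-TZVP misses the one at ωB97M-V/def2-TZVP by 2.0 kcal/mol; the class's median added gives a sum of 40.2 kcal/mol, 0.3 kcal/mol away: within the allowance. This step belongs to the 122 steps counted.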